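`C[c:2]1[cH:1][cH:4]c(=O)o[cH:5]1.CS[C:9]#[C:3]C`

The bonds to make are C4-C9 and C5-C3, and both can be read straight from the drawn step: `C[c:2]1[cH:1][cH:4]c(=O)o[cH:5]1.CS[C:9]#[C:3]C>>CS[C:9]1=[C:3](C)[C@H:5]2OC(=O)[C@@H:4]1[CH:1]=[C:2]2C`. The step drawn here, read from left to right, is a Diels-Alder reaction of a 2-pyrone with an alkyne.

Start with the pyrone, a six-membered ring that holds one oxygen atom and a carbonyl group. C5 is the ring carbon bonded to that oxygen, and C4 is the ring carbon bonded to the carbonyl carbon. C2 carries a methyl group and sits between C5 and C1, and C1 links C2 to C4. On the alkyne, C9 carries the methylthio group and C3 carries a methyl group. So C4 takes the sulfur-bearing end of the triple bond, and C5 takes the methyl-bearing end.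

The rest of the skeleton has to change as well. On the product side, C1-C2 rises to a double bond, while C4-C1 and C2-C5 each drop to a single bond. C9-C3 is drawn triple on the reactant side and double on the product side, and its two carbons keep the methylthio and methyl groups. The drawn product is a bridged ring system: a new six-membered ring of carbon atoms, spanned by the ester group. C4 and C5 each keep one hydrogen and become the two bridgehead carbons, with the ester oxygen on C5 and the carbonyl carbon on C4.

Anyone planning this step wants to know how high the pass is and where the two new bonds stand at its top. Unless something else is named, an energy here is an electronic energy at B3LYP-D3(BJ)/def2-SVP in the gas phase, and a barrier is counted from the complex of the two partners. By bond order is meant the Wiberg bond order in the IAO basis, by charge the IAO charge. The path runs in one stage.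

Where does the transition state lie? The transition state lies at 37% of the stretch of the path in which the bonds change. The atoms to look at there are C4 with C9 and C5 with C3: 37% into the stretch of the path in which the bonds change, the electronic energy at B3LYP-D3(BJ)/def2-SVP in the gas phase stands at 28.1 kcal/mol above the complex of the two partners; C4-C9 is 2.44 Å long (bond order 0.25), C5-C3 is 2.11 Å long (0.39).

How high is the barrier? The path has a barrier in electronic energy above the complex of the two partners at B3LYP-D3(BJ)/def2-SVP in the gas phase that comes to 28.1 kcal/mol. Beside it stands a barrier in electronic energy above the complex of the two partners at ωB97M-V/def2-TZVP//B3LYP-D3(BJ)/def2-SVP in the gas phase that comes to 30.8 kcal/mol.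

How far have the two new bonds come by this point? The two forming bonds have made 33% of their change in bond order at the transition state, on average: by that measure (under 40% early, over 60% late) it is early; where it lies on the way, in per cent of the stretch, is another measure.

Next, look again at C4 with C9 and C5 with C3: 76% into the stretch of the path in which the bonds change, the electronic energy at B3LYP-D3(BJ)/def2-SVP in the gas phase stands at 3.7 kcal/mol above the complex of the two partners; C4-C9 is 2.01 Å long (bond order 0.69), C5-C3 is 1.64 Å long (0.88). At 76% of that stretch the path is not yet at its end: the energy there lies 33.2 kcal/mol above the minimum at the product end of the path. The step as a whole comes with a -29.5 kcal/mol reaction energy in electronic energy between the minima at the two ends of the path at B3LYP-D3(BJ)/def2-SVP in the gas phase.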